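`CCC[CH2:5][CH2:7][O:3][CH:6]=[O:8]`

Let us start with what sits where on the board. C7 is a methylene group bound to the ester oxygen O3. O3 is bound to the formyl carbon C6, and C6 carries the carbonyl oxygen O8. Next door to C7 stands C5, another methylene group, which holds H5 and the propyl chain. The step as drawn is `CCC[CH2:5][CH2:7][O:3][CH:6]=[O:8]>>CCC[CH:5]=[CH2:7].[O:3]=[CH:6][OH:8]`. The step drawn here, read from left to right, is an ester pyrolysis (syn elimination of an acid from a carboxylic or carbonic ester).

Reading across the arrow, H5-O8 forms, H5-C5 breaks and C7-O3 breaks. C5-C7 rises to a double bond, O3-C6 rises to a double bond, and C6-O8 drops to a single bond. The reacting atoms C5, C7, O3, C6, O8 and H5 form a ring of six atoms at the transition state.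

The forecaster reasoned that a cyclic elimination of this kind would pass through a single transition state with no intermediate. The path should then run in one stage. The forecaster expected C7-O3 to change before H5-O8. It reasoned that the breaking carbon-oxygen bond would build positive charge at C7, and that the hydrogen would pass to O8 as a proton only then. The transition state should be central, with the breaking carbon-oxygen bond and the transferring hydrogen both about midway. For the height, the forecaster reasoned from unactivated primary esters, and it expected the propyl group on C5 to give some stabilisation of the forming double bond.

To walk the path we fix our terms: what follows is electronic energy at B3LYP-D3(BJ)/def2-SVP in the gas phase wherever nothing else is named, with each barrier counted from the minimum at the reactant end of the path. By bond order is meant the Wiberg bond order in the IAO basis, by charge the IAO charge.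

Let us watch H5-O8, H5-C5 and C7-O3 along the path. 50% into the stretch of the path in which the bonds change, the electronic energy at B3LYP-D3(BJ)/def2-SVP in the gas phase stands at 45.9 kcal/mol above the minimum at the reactant end of the path; H5-O8 is 1.52 Å long (bond order 0.16), H5-C5 is 1.15 Å long (0.68), C7-O3 is 1.97 Å long (0.55).

Where does the transition state lie? The transition state lies at 61% of the stretch of the path in which the bonds change. The blind forecast that the transition state would be central holds: judged by how far the bond changes have come at the transition state, 52% on average (under 40% early, over 60% late), the transition state is central; the per cent of the stretch says where it lies on the way, which is another measure.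

How high is the climb? The calculation gives a 53.3 kcal/mol barrier in electronic energy above the minimum at the reactant end of the path at ωB97M-V/def2-TZVP//B3LYP-D3(BJ)/def2-SVP in the gas phase. Next to it stands a 49.2 kcal/mol barrier in electronic energy above the minimum at the reactant end of the path at B3LYP-D3(BJ)/def2-SVP in the gas phase. The blind forecast of 43.0 kcal/mol for the barrier in electronic energy above the minimum at the reactant end of the path at B3LYP-D3(BJ)/def2-SVP in the gas phase was 6.2 kcal/mol too low.

Do the bonds change together or one after the other? C7-O3 reaches half of its change at 56% of the stretch of the path in which the bonds change, H5-C5 reaches half of its change at 60% of that stretch, and H5-O8 reaches half of its change at 63% of that stretch. The blind forecast that C7-O3 would change before H5-O8 along the path has the numbers leaning in its favour: they put C7-O3 ahead, though not by enough on every measure for a firm call. The forecast that the path would run in one stage holds: the path has a single stage.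

Then we look again at H5-O8, H5-C5 and C7-O3. 94% into the stretch of the path in which the bonds change, the electronic energy at B3LYP-D3(BJ)/def2-SVP in the gas phase stands at 31.5 kcal/mol above the minimum at the reactant end of the path; H5-O8 is 0.99 Å long (bond order 0.74), H5-C5 is 1.79 Å long (0.08), C7-O3 is 2.21 Å long (0.07).

At 94% of that stretch the path is not yet at its end: the energy there lies 20.1 kcal/mol above the minimum at the product end of the path. The step carries a reaction energy in electronic energy between the minima at the two ends of the path at B3LYP-D3(BJ)/def2-SVP in the gas phase that comes to 11.4 kcal/mol.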